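`C[C:2](C[C:7](=O)[OH:4])=[C:1](N)N`

Which bonds among C1, C2, O4 and C7 have to be made and broken in `C[C:2](C[C:7](=O)[OH:4])=[C:1](N)N>>C[C@:2]1([C:1](N)(N)[OH:4])C[C:7]1=O`? What changes in this step is this: a carbon-carbon bond forms, a carbon-oxygen bond forms, a carbon-oxygen bond breaks and a carbon-carbon double bond becomes a single bond; the class of this step holds steps that start from one molecule, taken from a public data set and computed anew, that share one pattern of such changes with it. For the class it counts which bonds change and which of them share an atom, nothing else in the molecule; no member has more than 10 non-hydrogen atoms.

What is the starting molecule? The reactant `C[C:2](C[C:7](=O)[OH:4])=[C:1](N)N` is a carboxylic acid. C7 is its acid carbon, with a carbonyl oxygen and the hydroxyl oxygen O4, and a methylene group joins C7 to C2. C2 carries a methyl group and stands in a double bond to C1, and C1 carries two amino groups.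

Which atoms take new partners? C7 and C2, so far linked through the methylene group, are joined directly: C7-C2 forms. The hydroxyl oxygen passes from the acid carbon to the other carbon of the double bond: C7-O4 breaks and C1-O4 forms. C1-C2 drops to a single bond.

What ring do the reacting atoms make on the way? At the saddle point C1, C2, C7 and O4 form a ring of four atoms.

What is new in the product? The product `C[C@:2]1([C:1](N)(N)[OH:4])C[C:7]1=O` holds a three-membered carbon ring of C2, C7 and the methylene carbon, with C7 as a ketone carbon. C2 is now a stereocentre bearing the methyl group and C1, and C1 bears two amino groups and the hydroxyl group of O4.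

Electronic energies in the gas phase, barriers from the minimum at the reactant end of the path; both levels on geometries from B3LYP-D3(BJ)/def2-SVP. Between B3LYP-D3(BJ)/def2-SVP and ωB97M-V/def2-TZVP this step's barrier moves by +0.2 kcal/mol: from 66.6 kcal/mol to 66.8 kcal/mol. Of its class 125 steps are computed alike: for them that move has a median of +0.1 kcal/mol, and eight of ten lie between -1.9 kcal/mol and +3.1 kcal/mol: this step lies inside that span. The class's median move is small, +0.1 kcal/mol, so it is the allowance that counts; for a next step of this class computed alike, add the class's median to its barrier at B3LYP-D3(BJ)/def2-SVP and allow 3.0 kcal/mol either way for the barrier at ωB97M-V/def2-TZVP: it held in eight of ten or more of these steps. Taken as it is, this step's barrier at B3LYP-D3(BJ)/def2-SVP misses the one at ωB97M-V/def2-TZVP by 0.2 kcal/mol; the class's median added gives a sum of 66.7 kcal/mol, 0.1 kcal/mol away: within the allowance. This step belongs to the 125 steps counted.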